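`[O:6](C)[c:5]1[c:3](-[c:1]2[n:4]c3ncccn3[c:2]2[NH:10]C2CCCCC2)[cH:7]ccc1`
`[cH:11]1ccc[c:19]([c:13]1-[c:15]1[c:12]([NH:16]S(=O)(c2ccc(cc2)OC)=O)ccc[n:18]1)[O:14]C`

The part that moves is the single bond joining the two rings: C3-C1 in `[O:6](C)[c:5]1[c:3](-[c:1]2[n:4]c3ncccn3[c:2]2[NH:10]C2CCCCC2)[cH:7]ccc1`, molecule A, and C15-C13 in `[cH:11]1ccc[c:19]([c:13]1-[c:15]1[c:12]([NH:16]S(=O)(c2ccc(cc2)OC)=O)ccc[n:18]1)[O:14]C`, molecule B. You asked me: which of the two turns more easily? In each the step is a rotation around the bond linking two aromatic rings, through the flat form. Let us read the drawings together before any figure appears. Each bond joins a benzene ring carrying a methoxy group to a ring that holds nitrogen, and in each molecule a nitrogen with one hydrogen hangs from the nitrogen-holding ring, on a carbon neighbouring the bond. Those shared features give us the same kind of map for the pair. The neural network potential OrbMol v2 supplied the energies and structures. The drawings part ways at that nitrogen-holding ring and at what its outer nitrogen carries. In molecule A the ring is fused to a further ring, and a cyclohexyl group sits on the nitrogen; in molecule B the ring is an unfused pyridine, and the nitrogen carries a sulfonyl group tied to a methoxybenzene ring. These molecules differ in more than the groups next to the axis. A good habit is to walk around the bond and name its four neighbours, then turn one ring in your mind until the rings share a plane and pair those neighbours across the bond. Around C3-C1 of molecule A, C2 bears a nitrogen substituent, N4 is bare, C5 bears a methoxy group and C7 bears a hydrogen. In the flat form of molecule A C5 lines up with N4, and C7 with C2. Now we can attach energies to that picture. The scale is gas-phase electronic energy, from the starting minimum. The computation returns a barrier of 11.6 kcal/mol for molecule A, alongside 6.6 kcal/mol for the reverse step of molecule A. Each barrier comes from one starting conformer only. The step of molecule A ends 5.0 kcal/mol above its start. Follow how the rings turn against each other. At the top of the barrier the twist of one ring against the other of molecule A comes to 16°; it is about 40° in the starting form and about 65° in the final form. The torsion angle C5-C3-C1-C2 of molecule A measures -163° at the top of the barrier. Now look along the two edges, where the neighbours meet. On the edge where C5 of molecule A faces N4, the closest contact at the top of the barrier is O6···N4 at 2.65 Å. On the edge where C7 of molecule A faces C2, the closest contact at the top of the barrier is H7···N10 at 2.31 Å. C3-C1 of molecule A moves from 1.47 Å through 1.48 Å at the top of the barrier to 1.48 Å. The angle C7-C3-C1 of molecule A moves from 118° through 120° at the top of the barrier to 120°. Keep an eye on one further pair, the nitrogen hydrogen and the methoxy oxygen. The distance H10···O6 of molecule A is 2.1 Å in the starting form, 5.6 Å at the top of the barrier and 5.4 Å in the final form. Repeat the same walk on the other drawing. Of the four atoms beside the axis of molecule B, C19 bears a methoxy group, C11 bears a hydrogen, C12 bears a nitrogen substituent and N18 is bare. In the flat form of molecule B C12 lines up with C11, and N18 with C19. Here the computation finds a barrier of 19.5 kcal/mol for molecule B, alongside 16.4 kcal/mol for the reverse step of molecule B. The second minimum of molecule B sits 3.1 kcal/mol above the first. Again, track the turning of the rings. At the top of the barrier the twist about C15-C13 of molecule B comes to 1°; it is about 50° in the starting form and about 70° in the final form. The torsion C12-C15-C13-C19 of molecule B measures -179° at the top of the barrier. Then walk the edges once again. At the top of the barrier, where C12 of molecule B meets C11, H16···H11 is down to 1.80 Å. At the top of the barrier, where N18 of molecule B meets C19, N18···O14 is down to 2.53 Å. In the starting form C15-C13 of molecule B is 1.49 Å, at the top of the barrier 1.51 Å, in the final form 1.49 Å. In the starting form the angle N18-C15-C13 of molecule B is 114°, at the top of the barrier 115°, in the final form 117°. The nitrogen hydrogen and the methoxy oxygen get the same check. At the top of the barrier H16···O14 of molecule B comes to 5.5 Å; it is 1.9 Å in the starting form and 4.1 Å in the final form. Now for your question. The barrier of molecule B is 7.9 kcal/mol higher than that of molecule A. Here is what stands behind these figures. The potential was fitted to ωB97M-V with def2-TZVPD. Keep one limit of this work in mind as you read them. Each molecule has one computed saddle point here, and others may exist.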